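Groups on the reacting atoms, read off `[OH+]=C(/[CH:5]=[CH:8]/F)/[CH:2]=[CH:4]/c1ccccc1>>OC1=[CH:2][C@H:4](c2ccccc2)[C@@H:8](F)[CH+:5]1`: C4 carries a phenyl ring, C8 carries a fluorine atom, and each of C2, C4, C5 and C8 has one hydrogen. C2 and C5 stand next to the central carbon, which bears the oxygen. The step drawn here, read from left to right, is a Nazarov cyclisation.

Now the atoms in order. The reactant is a protonated ketone: the central carbon is double-bonded to an oxygen that bears a hydrogen, and the formal positive charge is drawn on that oxygen. Two alkenyl arms hang off the central carbon. One arm is the carbon-carbon double bond between C2 and C4, with the phenyl ring at its outer end on C4. The other arm is the carbon-carbon double bond between C5 and C8, with the fluorine at its outer end on C8. The chain of five carbons reads C4, C2, central carbon, C5, C8, and its two outer carbons are the ones that join.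

C8-C4 forms, the one new bond of the step, and nothing breaks. C8-C5 drops to a single bond. C2-C4 drops to a single bond.

The product holds a five-membered carbon ring. Going round it from the carbon that bears the oxygen, the atoms are C2, C4, C8, C5 and back. In the drawing the oxygen is now a hydroxyl group, single-bonded to its ring carbon, and that ring carbon is double-bonded to C2. The formal positive charge is drawn on C5, which stands between C8 and the hydroxyl-bearing carbon. The phenyl ring and the fluorine end up on neighbouring ring carbons, phenyl on C4 and fluorine on C8, and both of these carbons are drawn as stereocentres, each with its one hydrogen. C2 and C5 carry a hydrogen each and no other group. The fluorine-bearing C8 is the direct neighbour of the positively charged C5, and the phenyl-bearing C4 is the direct neighbour of C2.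

At B3LYP-D3(BJ)/def2-SVP in the gas phase: electronic energies, counted from the minimum at the reactant end of the path; a bond's progress is the share made of its change in Wiberg bond order between the path's two ends. The step has a barrier of 26.2 kcal/mol and a reaction energy of +23.4 kcal/mol. The saddle point has C8-C4 at 1.88 Å (bond order 0.54). At the saddle point the forming bond has come 62% of its way; its class, 134 steps computed alike, has a median of 40%, with eight of ten from 33% to 50%: this step lies over the upper end of that span. Up to a reaction energy of -5.8 kcal/mol, their median, these steps make up the half with the lower reaction energies, with saddle points at a median of 36%; the other half at 46%: in this class the bonds have come less far at the saddle points of the steps with the lower reaction energies; this step is of the half with the higher reaction energies. Three classes, computed alike and ordered by their median reaction energies, each with that median and, behind it, the median of how far the bonds have come at its saddle points: a Diels-Alder reaction with an alkyne as the dienophile, 78 steps: -54.9 kcal/mol, 29%; a transfer of two hydrogens from an amine borane to an imine, 54 steps: -19.8 kcal/mol, 38%; this step's class, 134 steps: -5.8 kcal/mol, 40%. A next step of this step's class has 10 points to allow for around the class's median: eight of ten or more of its steps keep within that; less far the lower that next step's reaction energy.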